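The forecaster could see the structures and the bonds that change, but it could see no number of the calculation. The step as drawn is `CC(C)O[C@H:1]([CH:8]=[CH2:5])[O:2][C:9](C(F)(F)F)=[NH:4]>>CC(C)O/[CH:1]=[CH:8]/[CH2:5][NH:4][C:9](C(F)(F)F)=[O:2]`.

The step drawn here, read from left to right, is a [3,3]-sigmatropic rearrangement of an allylic imidate to an amide (the Overman type).

Reading the drawing atom by atom, C1 bears the isopropoxy oxygen and the alkene carbon C8, and it is joined through O2 to C9. C8 is double-bonded to the terminal carbon C5. C9 bears the trifluoromethyl group and is double-bonded to N4. On the right of the arrow, N4-C5 forms and O2-C1 breaks. C9-O2 rises to a double bond and C1-C8 rises to a double bond, while N4-C9 drops to a single bond and C8-C5 drops to a single bond. The reacting atoms O2, C1, C8, C5, N4 and C9 form a ring of six atoms.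

What might the structures alone say about the barrier? The forecaster reasoned that the isopropoxy group would donate electron density into C1, the carbon that loses the oxygen. It argued that this donation should bring the barrier somewhat below that of a plain allylic imidate.

What might they say about the two bonds at the saddle point? The forecaster reasoned that the breaking bond could stretch a long way while the new bond had formed little. It expected N4-C5 to be still long, and it expected O2-C1 to be clearly stretched but far from gone.

And where on the path should the transition state lie? The forecaster thought that the trifluoromethyl group would make the imidate eager to become a carbonyl. It expected a strong driving force toward the amide and the enol ether, and it concluded that the transition state would sit on the early side.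

Now the calculation, beginning with the geometry. The optimised saddle point has a single imaginary frequency of 228i cm-1. Its six reacting atoms lie roughly as in the chair form of cyclohexane. Within the motion of that mode, N4-C5 makes up 62% of the stretching of the two forming and breaking bonds in the imaginary mode, and O2-C1 makes up 38% of the stretching of the two forming and breaking bonds in the imaginary mode.

How long is the forming bond? The structures give an N4-C5 distance of 2.39 Å at the transition state, set against an N4-C5 distance of 1.45 Å at the product end of the path. The blind forecast of 2.30 Å for N4-C5 at the transition state turned out 0.09 Å too short, which counts as a hit.

How long is the breaking bond? Its two values are an O2-C1 distance of 1.47 Å at the reactant end of the path and an O2-C1 distance of 2.15 Å at the transition state. The forecast of 2.10 Å for O2-C1 turned out 0.05 Å too short, which counts as a hit.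

By bond order is meant the Wiberg bond order in the IAO basis, by charge the IAO charge, at B3LYP-D3(BJ)/def2-SVP. How far, on that measure, have the bonds travelled at the saddle point? The forming and the breaking bond carry a bond order of 0.20 for N4-C5 at the transition state and a bond order of 0.23 for O2-C1. The bonds on their way to double bonds show a bond order of 1.39 for C9-O2 and a bond order of 1.28 for C1-C8. The bonds on their way to single bonds show a bond order of 1.58 for N4-C9 and a bond order of 1.63 for C8-C5. Turning to progress, N4-C5 has made 20% of its change in bond order, and O2-C1 has made 72% of its change in bond order. On average the two forming and breaking bonds stand at 46% of their change in bond order, and the calculation adds a synchronicity of 0.43 at the transition state. The blind forecast that the transition state would be early does not hold: this is a central transition state. As to the sequence, at the transition state, O2-C1 is further along than N4-C5. Along the path the bonds change in one stage.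

The energies remain, and they need their convention. The setting, unless another is named: electronic energy, ωB97M-V/def2-TZVP//B3LYP-D3(BJ)/def2-SVP, the gas phase, with a barrier measured from the minimum at the reactant end of the path. The step as a whole comes to a -13.8 kcal/mol reaction energy at ωB97M-V/def2-TZVP//B3LYP-D3(BJ)/def2-SVP in the gas phase, in electronic energy, between the minima at the two ends of the path.

How high is the barrier on the way there? Keeping the structures of the saddle point and of the minima on both sides as B3LYP-D3(BJ)/def2-SVP gave them, the barrier in electronic energy above the minimum at the reactant end of the path in the gas phase is 22.3 kcal/mol at B3LYP-D3(BJ)/def2-SVP, 28.5 kcal/mol at M06-2X/6-311+G(d,p), 26.4 kcal/mol at PBE0-D3(BJ)/def2-SVP, 26.7 kcal/mol at ωB97X-D/def2-TZVP and 27.4 kcal/mol at ωB97M-V/def2-TZVP. The blind forecast of 21.0 kcal/mol for the barrier in electronic energy above the minimum at the reactant end of the path at ωB97M-V/def2-TZVP//B3LYP-D3(BJ)/def2-SVP in the gas phase turned out 6.4 kcal/mol too low.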